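`C/[N+:1]([CH2-:4])=[CH:5]/c1ccc(F)cc1.FC(F)(F)[CH:9]=[CH2:7]>>C[N:1]1[CH2:4][C@H:9](C(F)(F)F)[CH2:7][C@H:5]1c1ccc(F)cc1`

`C/[N+:1]([CH2-:4])=[CH:5]/[C:2](C)=O.FC(F)(F)[CH:9]=[CH2:7]>>C[N:1]1[CH2:4][C@H:9](C(F)(F)F)[CH2:7][C@H:5]1[C:2](C)=O`

The pair shown is made of two reactions of a single class: from left to right as drawn, a 1,3-dipolar cycloaddition of an azomethine ylide to an alkene each time.

The 4-fluorophenyl member bears a 4-fluorophenyl group on C5, and the acetyl member bears an acetyl group there, joined to C5 through its carbonyl carbon C2; this is the single change between the two drawings. In each member the left-hand side holds two separate molecules. One is the azomethine ylide, a chain of the three atoms C4, N1 and C5, with a formal negative charge on C4, a formal positive charge on N1 and a double bond C5-N1. The other is an alkene with a double bond C7-C9 and a trifluoromethyl group on C9. The right-hand side of each member holds one neutral molecule with a five-membered ring of N1, C4, C9, C7 and C5. Two new bonds stand in that ring: C5-C7 forms, and C4-C9 forms. C7-C9 drops to a single bond, and C5-N1 is drawn as a single bond on the right-hand side, so one bond of each drawn double bond is gone. The formal charges on C4 and N1 are gone as well. On both sides of each member the changed group sits directly on C5, an atom whose bonds change; on the right-hand side C5 is the ring atom between N1 and C7.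

Only the medium changes; the reaction energies stay electronic and at B3LYP-D3(BJ)/def2-SVP; lower means more negative or less positive, and a lower member is named only where the two differ by more than 1.0 kcal/mol; in the solvent model no structure is relaxed again: reactants and products stand as optimised in the gas phase; a reaction energy is, for both members, the difference between the separate, relaxed molecules of the two sides, left-hand side subtracted from right-hand side. The reaction energies in the gas phase are -69.8 kcal/mol (the 4-fluorophenyl member) and -54.0 kcal/mol (the acetyl member); the two differ by 15.8 kcal/mol, with the 4-fluorophenyl member the lower. The 4-fluorophenyl member's reaction energy in a conductor-like polarizable continuum model of acetonitrile amounts to -66.5 kcal/mol, the acetyl member's to -49.2 kcal/mol; the difference comes to 17.3 kcal/mol, and the lower value belongs to the 4-fluorophenyl member. The acetyl member's reaction energy less the 4-fluorophenyl member's equals the energy of an exchange on paper, in which the acetyl member's reaction runs forwards and the 4-fluorophenyl member's backwards. Between the gas phase and the conductor-like model of acetonitrile the shifts in reaction energy are +3.3 kcal/mol for the 4-fluorophenyl member, +4.8 kcal/mol for the acetyl member; that takes the difference from +15.8 kcal/mol to +17.3 kcal/mol: a change of 1.5 kcal/mol. In this class, where 381 pairs of 354 reactions are counted, 0.5 kcal/mol is the median size of a difference's change, 4.3 kcal/mol that of a reaction energy's shift; in eight pairs out of ten the change is 1.0 kcal/mol or less; a lower member can be named in the gas phase in 298 pairs: in the conductor-like model of acetonitrile the same member is lower in 280, the other in none, and the call is too close in 18; this pair is part of that count. In the case of one more pair from this class, no correction is applied: the difference in the gas phase is taken over in the conductor-like model of acetonitrile, and eight times out of ten that misses by 1.0 kcal/mol or less; of the 298 ranked pairs the ranking survives in 280; the 0.5 kcal/mol of a difference compares with 4.3 kcal/mol for a reaction energy on its own: at least double; whether the continuum model is right in itself, these counts do not say. Held against that rule, this pair's difference changes by 1.5 kcal/mol, outside the rule's 1.0 kcal/mol; and the 4-fluorophenyl member keeps the lower reaction energy from the gas phase to the conductor-like model of acetonitrile.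

How often such an estimate holds was counted on some computed cases of the class; for further cases it may hold less often.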